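Look at the two molecules before you think of any energy. The first is `CO[C:9]1=[CH:3]C[CH:4]=[CH:7]1`, a five-membered ring that holds two double bonds, with a methoxy group on C9. The atom C9 is bonded to C3 on one side and to C7 on the other. The second is `O=C[CH:6]=[CH2:8]`, where an aldehyde group sits on C6 and C8 is a plain methylene end. Which bonds must change? C3-C8 forms and C4-C6 forms, and the product `CO[C:9]1=[CH:7][C@@H:4]2C[C@H:3]1[CH2:8][C@H:6]2C=O` carries a bridge of one carbon. At the saddle point the reacting atoms make a ring of six, in the exo shape with the enal s-cis.

What would you say from the drawing alone? The forecaster reasoned that the oxygen lone pair on C9 should push electron density toward C3, while the aldehyde group should pull density away from C8. It reasoned that pairing C3 with C8 would therefore be the matched way round and should ease the step. The forecaster thought the ring would spare the diene any cost of turning into shape. For the energy released, it reasoned that two pi bonds would be traded for two sigma bonds.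

Now you need a convention: energies are given in electronic energy at ωB97M-V/def2-TZVP//B3LYP-D3(BJ)/def2-SVP in the gas phase, unless something else is named, and a barrier is counted from the separated molecules. For this saddle point the calculation finds a barrier in electronic energy above the separated molecules at ωB97M-V/def2-TZVP//B3LYP-D3(BJ)/def2-SVP in the gas phase that comes to 12.6 kcal/mol. On the height of the climb, the blind forecast of 13.5 kcal/mol for the barrier in electronic energy above the separated molecules at ωB97M-V/def2-TZVP//B3LYP-D3(BJ)/def2-SVP in the gas phase was 0.9 kcal/mol too high, which counts as a hit. Across the whole step you get a -30.3 kcal/mol reaction energy in electronic energy between the separate, relaxed molecules of the two sides at ωB97M-V/def2-TZVP//B3LYP-D3(BJ)/def2-SVP in the gas phase. The blind forecast of -30.0 kcal/mol for the reaction energy in electronic energy between the separate, relaxed molecules of the two sides at ωB97M-V/def2-TZVP//B3LYP-D3(BJ)/def2-SVP in the gas phase was 0.3 kcal/mol too high, which counts as a hit.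

From where else can you count? The two partners form a complex, and from there the same saddle point has a barrier in electronic energy above the complex of the two partners at ωB97M-V/def2-TZVP//B3LYP-D3(BJ)/def2-SVP in the gas phase that comes to 11.7 kcal/mol. At the level of the geometry itself, counted from the complex of the two partners the barrier in electronic energy at B3LYP-D3(BJ)/def2-SVP in the gas phase is 2.3 kcal/mol higher than counted from the separated molecules. The depth of the complex is no sharp number here: in a double-zeta basis close partners borrow each other's basis functions, and that lowers both the complex and the transition state by a few kcal/mol against the separated molecules.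

What do other levels make of the same geometries? Side by side, the barrier in electronic energy above the separated molecules in the gas phase, always with the saddle point and the minima on both sides as optimised at B3LYP-D3(BJ)/def2-SVP, comes to 5.2 kcal/mol at B3LYP-D3(BJ)/def2-SVP, 13.5 kcal/mol at B3LYP/6-31G(d), 9.3 kcal/mol at B3LYP-D3(BJ)/def2-TZVP and 12.6 kcal/mol at ωB97M-V/def2-TZVP. Against the geometry's own level, going from B3LYP-D3(BJ)/def2-SVP to B3LYP-D3(BJ)/def2-TZVP//B3LYP-D3(BJ)/def2-SVP, in electronic energy in the gas phase, raises the barrier, counted from the separated molecules, by 4.1 kcal/mol. Likewise, going from B3LYP-D3(BJ)/def2-SVP to B3LYP/6-31G(d)//B3LYP-D3(BJ)/def2-SVP, in electronic energy in the gas phase, raises the barrier, counted from the separated molecules, by 8.3 kcal/mol.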